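Question: in `N#CC[C:8]#[N+:7][S-:2].CC[C:5](C1CC1)=[O:3]>>CC[C@@:5]1(C2CC2)[S:2][N:7]=[C:8](CC#N)[O:3]1`, what sits at the reacting atoms, which bonds are new on the product side, and which are gone?

Answer: in `N#CC[C:8]#[N+:7][S-:2]`, C8 bears a methylene group that carries a cyano group, and a triple bond joins C8 to N7. N7 holds a formal positive charge, and S2, bonded to N7, holds a formal negative charge. In `CC[C:5](=[O:3])C1CC1`, the carbonyl carbon C5 bears an ethyl group and a cyclopropyl group, and a double bond joins C5 to O3. As drawn, from left to right, this step is a 1,3-dipolar cycloaddition of a nitrile sulfide to a carbonyl group.

The product `CC[C@:5]1(C2CC2)[O:3][C:8](CC#N)=[N:7][S:2]1` contains a five-membered ring of one sulfur, one nitrogen, one oxygen and two carbons. Two bonds form: C8-O3 joins the carbonyl oxygen to the nitrile carbon, and S2-C5 joins the sulfur to the carbonyl carbon. No bond is gone on the product side. O3-C5 drops to a single bond, and C8-N7, triple on the left, is drawn double on the right. In the product, C5 carries four different groups, the ethyl group, the cyclopropyl group, O3 and S2, and it is drawn with one defined configuration. The product carries no formal charges.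

By reaction energy is meant the difference between the separate, relaxed molecules of the two sides; both levels are run on one set of geometries, from B3LYP-D3(BJ)/def2-SVP; all energies are electronic energies in the gas phase. This step's reaction energy is -25.3 kcal/mol at B3LYP/def2-SVP and -35.4 kcal/mol at B3LYP-D3(BJ)/def2-SVP: the reaction energy shifts by -10.1 kcal/mol. Among the 63 steps counted for this class, shifts run from -9.4 kcal/mol to -5.6 kcal/mol in eight cases of ten, with a median of -7.3 kcal/mol; this step is among those counted and lies under that span. As to a further step of the class, its reaction energy at B3LYP/def2-SVP less 7.3 kcal/mol stands for the one at B3LYP-D3(BJ)/def2-SVP, allowing 2.1 kcal/mol, as far as that span reaches from the median; it is the shift's spread that the margin measures: how near either level comes to the true value is another matter. For this step the rule yields -25.3 kcal/mol less 7.3 kcal/mol, that is -32.6 kcal/mol; the calculation at B3LYP-D3(BJ)/def2-SVP has -35.4 kcal/mol; the two values lie 2.8 kcal/mol apart, outside the margin. This step's reaction energy is better taken from ωB97M-V/def2-TZVP, which on the same geometries gives -42.8 kcal/mol.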